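In `C/[N:8]=[NH+:7]/[C-:1](C)O.[CH4:4]>>C[NH:8][NH:7][C:1](C)(O)[CH3:4]`, with C1-C4 and N8-H4 to be made and C4-H4 to be broken, what is the barrier of the step, and what is to be allowed for on a next step of its class? A class here gathers steps in which the same bonds change; in this step a carbon-carbon bond forms, a hydrogen-nitrogen bond forms, a carbon-hydrogen bond breaks and a nitrogen-nitrogen double bond becomes a single bond; its fellow members are steps that start from two molecules, from a public data set, recomputed here. Membership goes by the changing bonds and by which of them share an atom, not by what else the molecules bear; the largest member has 9 non-hydrogen atoms. One reactant is an open chain in which N8 carries a methyl group and is doubly bonded to N7. N7 carries one hydrogen and the formal positive charge, and it is singly bonded to C1. C1 carries the formal negative charge, a methyl group and a hydroxyl group. The other reactant is methane, whose carbon C4 bears H4 and three further hydrogens. C1-C4 forms, joining the methane carbon to the atom with the negative formal charge. N8-H4 forms at the other end of the chain, on the nitrogen that bears the methyl group. C4-H4 breaks, leaving C4 as a methyl group on C1. What is new in the product is C1 with two methyl groups beside its hydroxyl group, N8 with the former H4 beside its methyl group, and a chain free of formal charges. Counted from the separated molecules: electronic energies, gas phase, geometries from B3LYP-D3(BJ)/def2-SVP throughout. 35.5 kcal/mol at B3LYP/def2-SVP, 30.5 kcal/mol at B3LYP-D3(BJ)/def2-SVP: this step's barrier moves by -5.0 kcal/mol between the two. Of its class 44 steps are computed alike: for them that move has a median of -5.6 kcal/mol, and eight of ten lie between -6.8 kcal/mol and -4.4 kcal/mol: this step lies inside that span. For a next step of this class computed alike, add the class's median to its barrier at B3LYP/def2-SVP and allow 1.2 kcal/mol either way for the barrier at B3LYP-D3(BJ)/def2-SVP: it held in eight of ten or more of these steps. Left as it stands, this step's 35.5 kcal/mol at B3LYP/def2-SVP lies 5.0 kcal/mol from its barrier at B3LYP-D3(BJ)/def2-SVP; the class's median added gives a sum of 29.9 kcal/mol, 0.6 kcal/mol away: within the allowance. The 44 steps counted include this step.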